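`Fc1c(F)c(F)c(C[C:3][Cl:9])c(F)c1F.CC[SiH3:1]`

The bonds to find are C3-Si1, C3-H1 and Si1-H1, and they stand in this drawing: `Fc1c(F)c(F)c(C[C:3][Cl:9])c(F)c1F.CC[SiH3:1]>>CC[SiH2:1][C@H:3](Cc1c(F)c(F)c(F)c(F)c1F)[Cl:9]`. The step drawn here, read from left to right, is an insertion of a singlet carbene into the Si-H bond of a hydrosilane. The left side holds two separate molecules. One is the carbene `Fc1c(F)c(F)c(C[C:3][Cl:9])c(F)c1F`. Its reacting carbon, C3, has two bonds as drawn and carries no hydrogen: one bond goes to the chlorine Cl9, the other to a methylene carbon. That methylene carbon is attached to a benzene ring, and each of the five remaining ring positions bears a fluorine, which makes the group a pentafluorophenyl ring. The other molecule is the hydrosilane `CC[SiH3:1]`, also called ethylsilane. Its silicon, Si1, bears an ethyl group and three hydrogens, and H1 is the hydrogen that reacts. The right side holds a single molecule, `CC[SiH2:1][C@@H:3]([Cl:9])Cc1c(F)c(F)c(F)c(F)c1F`. Two bonds are new there, C3-Si1 and C3-H1, and both end on the former carbene carbon. One bond is gone, Si1-H1. The atom H1 is bonded to silicon on the left side and to carbon on the right side. In the product, C3 has four single bonds to four different groups, and the drawing gives this new stereocentre one defined configuration. Si1 now bears C3 and keeps two hydrogens, which makes it part of an ethylsilyl group on C3.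

A reaction energy here is the product side's energy less the reactant side's, taken between the separate, relaxed molecules of the two sides; in this class two molecules become one; everything here is at B3LYP-D3(BJ)/def2-SVP in the gas phase, the geometries and harmonic frequencies too; for the free energies every species is an ideal gas at 1 atm and 298.15 K; the entropy term is minus the temperature times the change of entropy, product side less reactant side, a plus sign for entropy lost. In electronic energy the reaction energy is -93.7 kcal/mol, in free energy -75.1 kcal/mol: this step's correction comes to +18.6 kcal/mol. By itself the entropy term is +13.4 kcal/mol: of two molecules' translation and rotation only one molecule's is left in the product; the remaining +5.2 kcal/mol of the correction comes from zero-point energy and thermal enthalpy. Whatever the class, over 30,148 computed steps in which two molecules become one, the largest with 28 non-hydrogen atoms, the corrections have +18.1 kcal/mol as their median, and four in five of them lie from +16.0 kcal/mol to +19.8 kcal/mol; a step of an unknown class can go by the rule by the count of molecules: add 18.1 kcal/mol to its electronic reaction energy, with a margin of 2.1 kcal/mol. That count is mostly of cycloadditions, though, and a whole class of any kind can lie outside its margin, often at about 15 kcal/mol. The 41 steps counted for this class have their median correction at +16.6 kcal/mol, and four in five of the corrections lie between +15.4 kcal/mol and +18.3 kcal/mol; this step lies over that range. The class's own rule puts the reaction energy in free energy of a further step of the class at its electronic reaction energy plus 16.6 kcal/mol, margin 1.7 kcal/mol (how far that range reaches from its median: at least four in five of the counted steps stay within that margin); neither margin says how accurate a reaction energy is at this level: each measures the spread of the correction. Here the rule by the count of molecules yields -75.6 kcal/mol and the calculation -75.1 kcal/mol: a gap of 0.5 kcal/mol, inside that rule's margin of 2.1 kcal/mol. The class's rule yields -93.7 kcal/mol plus 16.6 kcal/mol, that is -77.1 kcal/mol, and leaves 2.0 kcal/mol to the computed -75.1 kcal/mol: outside the class's margin of 1.7 kcal/mol; on this step the rule by the count of molecules is the closer of the two.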